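Take nothing on trust and begin with the drawing: `CC(C)C[C:1]1=[CH:7][C:4](=O)[CH2:8]1>>CC(C)C[C:1]([CH:7]=[C:4]=O)=[CH2:8]`. The reactant holds a four-membered ring. C4 is the carbonyl carbon, with its oxygen outside the ring. C1 bears the isobutyl group and is bonded to both C7 and C8. C7 carries one hydrogen, and C8 is a methylene carbon with two. The isobutyl group therefore sits on the atom next to both C7 and C8, and C4 and C8, the two ends of the bond at issue, bear no alkyl group.

The step drawn here, read from left to right, is an electrocyclic ring opening of a cyclobutenone to a vinylketene.

What must change can be read off both sides. C4-C8 breaks. C1-C8 rises to a double bond, C4-C7 rises to a double bond, and C7-C1 drops to a single bond. The drawing stops there. It gives no geometry for the saddle point and no measure of how the changes share the path. So three things have to be known: how stretched is the breaking bond, how far have the other bonds moved, and where on the path does the saddle point lie?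

Start with the length. The optimised structures have C4-C8 measuring 1.57 Å at the reactant end of the path and C4-C8 measuring 2.08 Å at the transition state. A length alone leaves the progress of a bond open, and for that the electrons have to be counted. Here, the charges are IAO charges and the bond orders are of Wiberg's kind, in the IAO basis, at B3LYP-D3(BJ)/def2-SVP. The saddle point has a C4-C8 bond order of 0.45 at the transition state. C4-C8 has made 54% of its change in bond order. And the three bonds around the ring? The same structure has a C4-C7 bond order of 1.34, a C1-C8 bond order of 1.32 and a C7-C1 bond order of 1.39.

Does charge move at the ends of the breaking bond? The calculation places 0.38 e on C4 at the reactant end of the path and 0.40 e on C4 at the transition state. At the other end it has -0.31 e on C8 at the reactant end of the path and -0.39 e on C8 at the transition state.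

Where, then, does this structure stand between the two ends? This is a central transition state, and along the path the bonds change in one stage.

Only now comes the question of height. Read every energy as free energy (harmonic, 1 atm) at ωB97M-V/def2-TZVP on geometries from B3LYP-D3(BJ)/def2-SVP in the gas phase unless the sentence names something else, and every barrier as measured from the reactant at its lowest located minimum. The ring opening has to pass a barrier of 26.2 kcal/mol at ωB97M-V/def2-TZVP//B3LYP-D3(BJ)/def2-SVP in the gas phase, in free energy (harmonic, 1 atm), above the reactant at its lowest located minimum. And where does the step end? It closes with a -1.8 kcal/mol reaction energy at ωB97M-V/def2-TZVP//B3LYP-D3(BJ)/def2-SVP in the gas phase, in free energy (harmonic, 1 atm), between the reactant and the product, each at its lowest located minimum.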